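Student: How high is the barrier for this fragmentation, and how much does the number move when the level of theory is changed?

Tutor: Let us begin with what the drawing tells us. The reactant `C[C:3](C)([OH:6])[NH:4][CH:2]=O` has a central carbon, C3, that carries two methyl groups, the hydroxyl oxygen O6 and the nitrogen N4. N4 bears one hydrogen and is joined to the formyl carbon C2, which has its own hydrogen and a doubly bonded oxygen. The products are `C[C:3](C)=[NH:4]` and `O=[CH:2][OH:6]`. Compare the two sides bond by bond. The hydroxyl group ends up on the formyl carbon, so C2-O6 forms. The formyl group leaves the nitrogen, so N4-C2 breaks. The oxygen leaves the central carbon, so C3-O6 breaks. What remains between carbon and nitrogen, C3-N4, rises to a double bond. The hydrogen on O6 stays on O6, and the hydrogen on N4 stays on N4.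

Now trace the atoms that take part: C2, N4, C3 and O6. At the saddle point these reacting atoms form a ring of four atoms. Two bonds are given up and one new bond is made within that ring, all in the same step. How much energy does such a passage cost?

Before any energy is named, the convention has to be clear: the level is B3LYP-D3(BJ)/def2-SVP in the gas phase and the energies are given in electronic energy, unless something else is named; a barrier is counted from the minimum at the reactant end of the path. The calculation then gives a 56.8 kcal/mol barrier in electronic energy above the minimum at the reactant end of the path at B3LYP-D3(BJ)/def2-SVP in the gas phase. For the balance between the two ends it gives a reaction energy of 11.6 kcal/mol in electronic energy between the minima at the two ends of the path at B3LYP-D3(BJ)/def2-SVP in the gas phase.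

Your second question is what becomes of these values when the geometries are kept and only the energy is evaluated anew. Take the same functional and basis set with the dispersion term left out. There the calculation gives a 57.1 kcal/mol barrier in electronic energy above the minimum at the reactant end of the path at B3LYP/def2-SVP//B3LYP-D3(BJ)/def2-SVP in the gas phase, and going from B3LYP-D3(BJ)/def2-SVP to B3LYP/def2-SVP//B3LYP-D3(BJ)/def2-SVP, in electronic energy in the gas phase, moves the barrier, counted from the minimum at the reactant end of the path, by 0.3 kcal/mol, which counts as about the same. The balance of the step comes out as a reaction energy of 10.6 kcal/mol in electronic energy between the minima at the two ends of the path at B3LYP/def2-SVP//B3LYP-D3(BJ)/def2-SVP in the gas phase.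

Next comes another functional with another basis set. The calculation gives a 60.4 kcal/mol barrier in electronic energy above the minimum at the reactant end of the path at M06-2X/def2-TZVP//B3LYP-D3(BJ)/def2-SVP in the gas phase. Against the starting value, going from B3LYP-D3(BJ)/def2-SVP to M06-2X/def2-TZVP//B3LYP-D3(BJ)/def2-SVP, in electronic energy in the gas phase, raises the barrier, counted from the minimum at the reactant end of the path, by 3.6 kcal/mol. For the two ends of the path the calculation gives a reaction energy of 12.0 kcal/mol in electronic energy between the minima at the two ends of the path at M06-2X/def2-TZVP//B3LYP-D3(BJ)/def2-SVP in the gas phase.

The remaining functional uses that same basis set. Here the calculation gives a reaction energy of 10.8 kcal/mol in electronic energy between the minima at the two ends of the path at ωB97M-V/def2-TZVP//B3LYP-D3(BJ)/def2-SVP in the gas phase. For the climb to the saddle point it gives a 57.2 kcal/mol barrier in electronic energy above the minimum at the reactant end of the path at ωB97M-V/def2-TZVP//B3LYP-D3(BJ)/def2-SVP in the gas phase. As for the change against the level of the geometries, going from B3LYP-D3(BJ)/def2-SVP to ωB97M-V/def2-TZVP//B3LYP-D3(BJ)/def2-SVP, in electronic energy in the gas phase, moves the barrier, counted from the minimum at the reactant end of the path, by 0.5 kcal/mol, which counts as about the same.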